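`NC(=O)[c:6]1o[n:3][c:2](O)[cH:1]1`

The bonds that change in this case lie in a small set of ring atoms. At the transition state the reacting atoms C6 and N3 form a ring of three atoms with the bridging oxygen, and its closing edge is C6-N3. The starting compound `NC(=O)c1cc(O)no1` is a five-membered heterocycle, written with labels as `NC(=O)[c:6]1o[n:3][c:2](O)[cH:1]1`. C6 carries the carboxamide group and is bonded to the ring oxygen and to C1. That oxygen is bonded in turn to N3, and N3 to C2, which bears the hydroxyl group. C1, the only ring atom with a hydrogen, links C2 back to C6.

In the product `NC(=O)[C:6]12[CH:1]=[C:2](O)[N:3]1O2` the atoms C6 and N3, which are joined in the reactant only through the ring oxygen, are bonded directly. The new bond C6-N3 forms across the ring. As drawn, this divides the heterocycle into two fused rings that share the new bond. One contains C6, the oxygen and N3. The other contains C6, N3, C2 and C1. The drawn product also places a double bond between C2 and C1, while C6 has four single bonds. The amide and hydroxyl groups keep their positions, and no atom leaves the molecule.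

The structures leave several matters open. How high is the barrier to this closure? Where does the transition state lie within the stretch in which the bonds change? Does the path pass through an intermediate? How long is C6-N3 at either end of that stretch?

Two conventions apply throughout: by bond order is meant the Wiberg bond order in the IAO basis, by charge the IAO charge; and barriers are counted from the minimum at the reactant end of the path; unless something else is named they are given in electronic energy, in the gas phase, at B3LYP-D3(BJ)/def2-SVP.

The quantity to watch is the separation between C6 and N3, two atoms that already share the ring oxygen as a neighbour. Near the reactant end of the stretch, 2% into the stretch of the path in which the bonds change, the electronic energy at B3LYP-D3(BJ)/def2-SVP in the gas phase stands at 93.2 kcal/mol above the minimum at the reactant end of the path; C6-N3 is 1.94 Å long (bond order 0.19).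

The next matter is the location of the saddle point. In the calculation, the transition state lies at 20% of the stretch of the path in which the bonds change. At that place on the path, 20% into the stretch of the path in which the bonds change, the electronic energy at B3LYP-D3(BJ)/def2-SVP in the gas phase stands at 96.1 kcal/mol above the minimum at the reactant end of the path; C6-N3 is 1.87 Å long (bond order 0.41). On the matter of classification, judged by how far the bond changes have come, the transition state is early. For the new bond itself, C6-N3 reaches half of its change at 30% of the stretch of the path in which the bonds change. Concerning a possible intermediate, the path runs in one stage.

The height of the climb is then the remaining energetic question. The path has a 96.1 kcal/mol barrier in electronic energy above the minimum at the reactant end of the path at B3LYP-D3(BJ)/def2-SVP in the gas phase. A single-point treatment on the same geometries gives a 92.4 kcal/mol barrier in electronic energy above the minimum at the reactant end of the path at ωB97M-V/def2-TZVP//B3LYP-D3(BJ)/def2-SVP in the gas phase.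

What these data show is limited to electronic energies along one computed path. Nothing is offered here on rates or on competing channels of the heterocycle.

There remains the product end, where the thing to inspect is again the distance between C6 and N3, now the shared edge of the two fused rings. There, 98% into the stretch of the path in which the bonds change, the electronic energy at B3LYP-D3(BJ)/def2-SVP in the gas phase stands at 79.4 kcal/mol above the minimum at the reactant end of the path; C6-N3 is 1.53 Å long (bond order 0.87).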